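Student: If you see only the drawn structures of this step, how high a barrier and what kind of saddle point does one arrive at, and what does the calculation say?

Tutor: The forecaster thought at once of a carbene insertion run backwards. Let me put the structures down so that you can follow. The reactant is `CO[CH2:2][C@H:9]1C[O:4]1`, an epoxide whose ring carbon C9 carries the hydrogen H9 and the side-chain carbon C2. The products are `C1[O+:4]=[C-:9]1` and `CO[CH3:2]`. Reading one side against the other, C9-H9 breaks, C2-C9 breaks, and C2-H9 forms, so H9 moves from C9 to C2 while the side chain leaves as the ether. C2, C9 and H9 make a triangle at the saddle point, and O4 stands outside it.

The forecaster reasoned that the energy balance would decide the barrier. It reasoned that a carbon-carbon bond would be paid for while one bond to hydrogen is swapped for another. The lone pair on O4 was expected to ease the cost at the divalent C9, but the forecaster judged that the ring fragment would remain a very costly species. The forecaster argued that the reverse insertion should need only a small climb, so the forward barrier should lie just above the reaction energy. For a step that costs so much, it expected a saddle point that looks like the products. The forecaster pictured H9 roughly midway between its two carbons, with both partial bonds expected to be stretched beyond their normal lengths.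

Now the calculated geometry, one bond at a time. H9 starts with a C9-H9 distance of 1.10 Å at the reactant end of the path, and the optimised saddle point has a C9-H9 distance of 1.13 Å at the transition state. For this bond, the forecast of 1.30 Å for C9-H9 came out 0.17 Å too long. On the receiving side the structure shows a C2-H9 distance of 1.66 Å, to be set beside a C2-H9 distance of 1.11 Å at the product end of the path. The blind forecast of 1.35 Å for C2-H9 at the transition state came out 0.31 Å too short. The carbon-carbon bond goes from a C2-C9 distance of 1.52 Å at the reactant end of the path to a C2-C9 distance of 2.26 Å at the transition state.

Lengths are one measure; bond orders are the other. A word on terms: by bond order is meant the Wiberg bond order in the IAO basis, by charge the IAO charge, at B3LYP-D3(BJ)/def2-SVP. At the saddle point one finds a C9-H9 bond order of 0.78 at the transition state and a C2-C9 bond order of 0.62, and the new contact has a C2-H9 bond order of 0.14. Expressed as progress, C2-C9 has made 37% of its change in bond order, while C9-H9 has made 17% of its change in bond order and C2-H9 has made 15% of its change in bond order. Over the whole triangle, on average the three forming and breaking bonds stand at 23% of their change in bond order. As to where the saddle point lies on the path, the blind forecast that the transition state would be late does not hold: the saddle point is early.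

That leaves the energies. The convention is this: unless something else is named, an energy here is an electronic energy at ωB97M-V/def2-TZVP on geometries from B3LYP-D3(BJ)/def2-SVP in the gas phase, and a barrier is counted from the minimum at the reactant end of the path. Between the two ends the calculation gives a reaction energy in electronic energy between the minima at the two ends of the path at ωB97M-V/def2-TZVP//B3LYP-D3(BJ)/def2-SVP in the gas phase that comes to 54.8 kcal/mol. The climb itself is a barrier in electronic energy above the minimum at the reactant end of the path at ωB97M-V/def2-TZVP//B3LYP-D3(BJ)/def2-SVP in the gas phase that comes to 92.5 kcal/mol. Concerning that height, the blind forecast of 92.0 kcal/mol for the barrier in electronic energy above the minimum at the reactant end of the path at ωB97M-V/def2-TZVP//B3LYP-D3(BJ)/def2-SVP in the gas phase came out 0.5 kcal/mol too low, which counts as a hit. At this level, though, the barrier lies further above the reaction energy than the forecaster expected, so the reverse climb is larger than it guessed.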